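Bonds to make and break in `COC(=O)c1cccc(-[n:7]2[n:9][c:1](C)[o:8][c:6]2=O)c1>>COC(=O)c1cccc([N-:7][N+:9]#[C:1]C)c1.O=[C:6]=[O:8]`: C1-O8 breaks, N7-C6 breaks, and no two atoms that stand apart on the left are joined on the right. As drawn, from left to right, this step is a loss of carbon dioxide from a 1,3,4-oxadiazol-2(3H)-one to a nitrile imine.

Left side, one molecule, `COC(=O)c1cccc(-[n:7]2[n:9][c:1](C)[o:8][c:6]2=O)c1`: a ring of five atoms, running N7, N9, C1, O8, C6. The ring's one double bond is C1-N9. C6 is a carbonyl carbon, with an unlabelled oxygen doubly bonded to it outside the ring, and O8 is the ring oxygen, bonded to both C1 and C6. C1 carries a methyl group. N7 carries a benzene ring, and that benzene ring has a methyl ester at the meta position. No atom of this molecule has a formal charge.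

Right side, two separate molecules. The first, `C[C:1]#[N+:9][N-:7]c1cccc(C(=O)OC)c1`, is the nitrile imine: an open chain of C1, N9 and N7, with the methyl group on C1 at one end and the benzene ring on N7 at the other. C1-N9 is drawn as a triple bond here. N9 has a formal positive charge and N7 a formal negative charge, which leaves the molecule neutral overall. N7 now has two neighbours, N9 and the benzene ring. The second, `O=[C:6]=[O:8]`, is carbon dioxide, with C6 in the middle between O8 and the unlabelled oxygen. C6-O8 rises to a double bond. O8 has C6 as its one partner here.

Electronic energies in the gas phase are used throughout; one set of geometries, optimised at B3LYP-D3(BJ)/def2-SVP, serves both levels; reaction energies are differences between the separate, relaxed molecules of the two sides. At B3LYP/def2-SVP this step's reaction energy is 39.1 kcal/mol; at B3LYP-D3(BJ)/def2-SVP it is 43.8 kcal/mol: a shift of +4.7 kcal/mol. For this class (111 counted steps), the same change of level shifts the reaction energy by +4.6 kcal/mol in the median, by +3.9 kcal/mol to +5.1 kcal/mol in eight of ten; this step is among those counted and lies inside that span. For a further step of this class, the reaction energy at B3LYP-D3(BJ)/def2-SVP is estimated as the one at B3LYP/def2-SVP plus 4.6 kcal/mol, allowing 0.7 kcal/mol (how far the span above reaches from its median); what the margin covers is the shift's spread among the counted steps, not the error of either level. For this step the rule yields 39.1 kcal/mol plus 4.6 kcal/mol, that is 43.7 kcal/mol; at B3LYP-D3(BJ)/def2-SVP the calculation gives 43.8 kcal/mol; 0.1 kcal/mol apart, inside the margin.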